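Start at the reactant end of the path and trust only what is drawn: `C[N-:1][N+:3]#[C:7]c1ccc(Cl)cc1.COC(=O)[C:9]#[N:2]>>COC(=O)[c:9]1[n:1](C)[n:3][c:7](-c2ccc(Cl)cc2)[n:2]1`. As drawn, from left to right, this step is a 1,3-dipolar cycloaddition of a nitrile imine to a cyano group. Now read the left side atom by atom. N1 carries the methyl group and a formal negative charge. N3 carries a formal positive charge and stands between N1 and C7. C7 is joined to N3 by a triple bond and carries the chlorophenyl ring. In the other molecule, C9 carries the ester group and is joined to N2 by a triple bond. On the right side, C7 is bonded to N2 and N1 is bonded to C9. The bonds C7-N2 and N1-C9 form in this step. The drawing gives neither a height nor a place on the path for these events. The ring of the drawn product has five atoms. Any claim from here on needs a number, and every number needs its terms.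

Bond orders are Wiberg bond orders in the IAO basis. Unless the sentence names something else, read every energy as electronic energy at B3LYP-D3(BJ)/def2-SVP in the gas phase and every barrier as measured from the complex of the two partners.

How far is C7 from N2, how far is N1 from C9, and where does the energy stand at the opening of the stretch in which these bonds change? Once 3% of the stretch of the path in which the bonds change lies behind, the electronic energy at B3LYP-D3(BJ)/def2-SVP in the gas phase has come to 5.4 kcal/mol above the complex of the two partners; C7-N2 measures 2.49 Å (bond order 0.08), N1-C9 measures 2.56 Å (0.08).

How high is the barrier on this path? The calculation finds a barrier of 8.7 kcal/mol at B3LYP-D3(BJ)/def2-SVP in the gas phase, in electronic energy, above the complex of the two partners. Beside it stands a barrier of 9.7 kcal/mol at ωB97M-V/def2-TZVP//B3LYP-D3(BJ)/def2-SVP in the gas phase, in electronic energy, above the complex of the two partners.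

A height is no position: where does the transition state lie? 32% of the stretch of the path in which the bonds change lies before the transition state. And how far have the forming bonds come there? The two forming bonds have made 18% of their change in bond order at the transition state, on average: by that measure (under 40% early, over 60% late) it is early; where it lies on the way, in per cent of the stretch, is another measure. Has C7-N2 outrun N1-C9 at that point, or the reverse? At the transition state, C7-N2 and N1-C9 are about equally far along.

One point proves nothing about the rest of the path, so do the two bonds change together or one after the other? Along the path C7-N2 and N1-C9 change together. Where, then, does each reach the midpoint of its change? C7-N2 reaches half of its change at 59% of the stretch of the path in which the bonds change, and N1-C9 reaches half of its change at 61% of that stretch. The path has a single stage.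

What do C7-N2 and N1-C9 measure once the transition state lies behind? Once 52% of the stretch of the path in which the bonds change lies behind, the electronic energy at B3LYP-D3(BJ)/def2-SVP in the gas phase has come to 3.2 kcal/mol above the complex of the two partners; C7-N2 measures 1.95 Å (bond order 0.54), N1-C9 measures 2.00 Å (0.47). At 52% of that stretch the path is not yet at its end: the energy there lies 86.6 kcal/mol above the minimum at the product end of the path. The step carries a reaction energy of -83.4 kcal/mol at B3LYP-D3(BJ)/def2-SVP in the gas phase, in electronic energy, between the minima at the two ends of the path.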